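How far along its path does the saddle point of this step lie, and where does that place the step among others of its class?

The reaction as drawn is `[Cl:2][C:4][Cl:5].FC(F)C[C:9]#[CH:7]>>FC(F)C[C:9]1=[CH:7][C@:4]1([Cl:2])[Cl:5]`. At C4 sit two chlorine atoms, Cl2 and Cl5: in the carbene `[Cl:2][C:4][Cl:5]` this carbon has two bonds as drawn, both to chlorine, and it carries no hydrogen. C7 carries one hydrogen atom and is the terminal carbon of the alkyne `FC(F)C[C:9]#[CH:7]`. C9 carries a methylene group, and that methylene carries a difluoromethyl group. The two fluorine atoms thus stand on the carbon next but one to C9, and neither stands on a reacting atom. The two alkyne carbons bear different groups, a hydrogen atom on one and a carbon chain on the other.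

As drawn, from left to right, this step is an addition of a singlet carbene to an alkyne (a cyclopropene forms).

The carbene carbon C4 meets the carbon-carbon triple bond of the alkyne. Two bonds form, C4-C7 and C4-C9, so C4 ends up bonded to both alkyne carbons. C7-C9 is drawn as a triple bond on the left and as a double bond on the right. Cl2-C4 and C4-Cl5 are drawn as single bonds on both sides, and both chlorine atoms stay on C4. No bond breaks as drawn, and every atom of the two reactants reappears in one product.

That product, `FC(F)C[C:9]1=[CH:7][C@:4]1([Cl:2])[Cl:5]`, holds a three-membered ring of carbon atoms. In it C4 has four bonds, two to chlorine and two to ring carbons. C7 still carries its hydrogen atom, and C9 still carries the methylene group with the difluoromethyl group beyond it. The side chain is the same on both sides of the arrow, and none of its bonds is among those that change. The two forming bonds end at carbons with different groups on them, so each has its own length and bond order to be asked about. The question thus comes down to C4-C7 and C4-C9, and to how far each has come at the saddle point of the path joining the two ends.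

At B3LYP-D3(BJ)/def2-SVP in the gas phase: electronic energies, counted from the complex of the two partners; a bond's progress is the share made of its change in Wiberg bond order between the path's two ends. The step has a barrier of 3.9 kcal/mol and a reaction energy of -65.9 kcal/mol. At the saddle point C4-C7 measures 2.56 Å (bond order 0.29) and C4-C9 measures 2.10 Å (bond order 0.31). At the saddle point the two forming bonds have come 28% of their way on the mean; its class, 45 steps computed alike, has a median of 26%, with eight of ten from 18% to 31%: this step lies inside that span. Of these steps the half with a reaction energy of -66.8 kcal/mol or under has its saddle points at a median of 26%, the other half at 24%: in this class the two halves do not part clearly; this step is of the less downhill half. Beside two other classes computed alike, from the most downhill on, each with its median reaction energy and the median of how far the bonds have come at its saddle points: this step's own class, 45 steps: -66.8 kcal/mol, 26%; 2,117 steps of the kind a Claisen-type [3,3]-sigmatropic rearrangement of an allyl vinyl or allyl aryl ether, sulfide or amine: -16.3 kcal/mol, 44%; 408 steps of the kind a cheletropic loss of sulfur dioxide from a 3-sulfolene to a diene: +1.1 kcal/mol, 54%. At the more reliable ωB97M-V/def2-TZVP the median reaction energy for the cheletropic loss of sulfur dioxide from a 3-sulfolene to a diene would be about +14 kcal/mol in place of +1.1 kcal/mol.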